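`COC(=O)O[CH:4]=[CH2:9].N#Cc1cccc([C:10](=[O:7])[O:6][OH:2])c1`

Which bonds among C4, C9, O2, O6, O7, C10 and H2 have to be made and broken in `COC(=O)O[CH:4]=[CH2:9].N#Cc1cccc([C:10](=[O:7])[O:6][OH:2])c1>>COC(=O)O[C@H:4]1[CH2:9][O:2]1.N#Cc1cccc([C:10]([OH:7])=[O:6])c1`? The step drawn here, read from left to right, is an epoxidation of an alkene by a peracid (the Prilezhaev reaction).

Start with the alkene. C4 and C9 are joined by the double bond. C9 is a methylene end with two hydrogens, and C4 carries one hydrogen and an oxygen. That oxygen leads on to a carbonate carbon, which also holds a carbonyl oxygen and a methoxy group. What is the second molecule? It is a benzene ring with two substituents meta to each other, a cyano group and the peracid group. In the peracid group, C10 stands on the ring and holds O7 by a double bond and O6 by a single bond. O6 is bonded to O2, and O2 bears H2.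

What has to happen at the alkene? O2 has to end up on both of its carbons: C9-O2 forms, C4-O2 forms, and C9-C4 drops to a single bond. What does O2 give up? O2-O6 breaks and O2-H2 breaks. Where does H2 go? It lands on the carbonyl oxygen of the peracid group: H2-O7 forms. In the same step, C10-O7 drops to a single bond and O6-C10 rises to a double bond.

New in the one product is a three-membered ring of C4, C9 and O2, with the carbonate oxygen and a hydrogen on C4 and two hydrogens on C9. The other product is a carboxylic acid, with O6 as its carbonyl oxygen and O7 as its hydroxyl oxygen.

Geometries from B3LYP-D3(BJ)/def2-SVP; on them electronic energies in the gas phase, barriers from the separated molecules. This step's barrier reads 27.6 kcal/mol at M06-2X/def2-TZVP and 23.1 kcal/mol at ωB97M-V/def2-TZVP, a move by -4.5 kcal/mol. In its class, 149 steps computed alike, the same change comes to -3.9 kcal/mol in the median and to between -4.4 kcal/mol and -3.1 kcal/mol in eight of ten: this step lies under the lower end of that span. The barrier at M06-2X/def2-TZVP with the class's median added came within 0.8 kcal/mol of the barrier at ωB97M-V/def2-TZVP in eight of ten or more of these steps: allow for as much on a next step of the class. For this step the sum is 23.7 kcal/mol and the barrier at ωB97M-V/def2-TZVP 23.1 kcal/mol: 0.6 kcal/mol apart, within the allowance.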